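The forecaster saw two drawn structures, the bonds that change, and the method that was to be applied; it saw no energy, no optimised geometry and no frequency. The reactant is `C[C:4]#[C:8][C@@H:9]1[NH:2][CH2:5]1`, a three-membered ring made of N2, C5 and C9, in which C9 carries a propynyl chain through C8. The product is `C[C:4]1=[C:8]=[CH:9][NH:2][CH2:5]1`, a five-membered ring made of C4, C8, C9, N2 and C5, with the methyl group still on C4. Read off these drawings, the methylene carbon C5 changes its partner. C9-C5 breaks, and C4-C5 forms. N2 stays attached to both C5 and C9 throughout. At the saddle point the reacting atoms C5, C9, C8 and C4 make up a ring of four atoms. No atom leaves the molecule and no formal charge appears in either drawing.

From this the forecaster reasoned that the step would be a thermal shift of a saturated carbon along the chain. It thought that nothing polar would assist the migrating carbon. The forecaster pictured an awkward geometry, in which C5 would have to slide along a linear alkyne. It reasoned that opening the small ring should help somewhat, but it judged that the cumulated double bonds of the product would be forced away from linearity inside the five-membered ring. The forecaster therefore expected the product to lie above the reactant in energy and expected the barrier to be large. Since the product was expected to lie high, the forecaster concluded that the transition state would look like the product and would be late. For the geometry it expected a new bond that would already be fairly short and an old bond that would be considerably stretched. The forecaster thought the two distances would be close to each other, and it guessed that the breaking bond would be the somewhat longer of the two.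

The geometry of the saddle point comes before any energy. The optimised transition state has a single imaginary frequency of 571i cm-1, and the path has a single stage. For the new contact of the methylene carbon, the optimised structure shows a C4-C5 distance of 1.98 Å at the transition state. The forecast of 2.05 Å for C4-C5 is 0.07 Å longer than the calculated value and counts as a hit. The bond inside the small ring starts from a C9-C5 distance of 1.50 Å at the reactant end of the path. At the saddle point the calculation finds a C9-C5 distance of 1.81 Å at the transition state. On that distance, the forecast of 2.15 Å for C9-C5 is 0.34 Å longer than the calculated value. The guess that the breaking bond would be the longer of the two does not hold: it is the shorter.

Distances are one description of the transition state, and bond orders are another. A convention is needed here: by bond order is meant the Wiberg bond order in the IAO basis, by charge the IAO charge, at B3LYP-D3(BJ)/def2-SVP. The migrating carbon is tied to its two partners by a C4-C5 bond order of 0.41 at the transition state and a C9-C5 bond order of 0.39. Expressed as progress, C4-C5 stands at 39% of its change in bond order, while C9-C5 stands at 60% of its change in bond order. On average the two forming and breaking bonds stand at 49% of their change in bond order. As to the position of the saddle point along the path, the blind forecast that the transition state would be late does not hold: this is a central transition state.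

The height of the saddle point remains. For the energies, the level is ωB97M-V/def2-TZVP//B3LYP-D3(BJ)/def2-SVP in the gas phase and the energies are given in electronic energy, unless something else is named; a barrier is counted from the minimum at the reactant end of the path. The two ends of the path are separated by a 6.9 kcal/mol reaction energy in electronic energy between the minima at the two ends of the path at ωB97M-V/def2-TZVP//B3LYP-D3(BJ)/def2-SVP in the gas phase. The shift of C5 meets a barrier in electronic energy above the minimum at the reactant end of the path at ωB97M-V/def2-TZVP//B3LYP-D3(BJ)/def2-SVP in the gas phase that comes to 73.8 kcal/mol. Set against this number, the blind forecast of 48.0 kcal/mol for the barrier in electronic energy above the minimum at the reactant end of the path at ωB97M-V/def2-TZVP//B3LYP-D3(BJ)/def2-SVP in the gas phase lies 25.8 kcal/mol under the calculated value.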